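The groups around the reacting atoms can be read straight off the drawing: `C/C(c1ccncc1)=[C:3]1/[CH2:1][C:5](=O)[O:4]1>>CC(c1ccncc1)=[C:3]=[O:4].O=[C:5]=[CH2:1]`. The step drawn here, read from left to right, is a [2+2] cycloreversion of a 4-alkylidene beta-lactone to two ketenes.

The starting material is a lactone with a four-membered ring of three carbons and one oxygen. Going round that ring from the ring oxygen O4, one meets C3, then C1, then C5, and C5 is bonded back to O4. C3 carries no hydrogen. Outside the ring it is double-bonded to an alkene carbon, and that carbon bears a methyl group and a pyridine ring, attached at the position across from the pyridine nitrogen. These two groups stand on the neighbour of C3, and neither sits on a reacting atom itself. C1 is a plain methylene group with two hydrogens, set between C3 and C5. C5 is the carbonyl carbon of the lactone: it holds a doubly bonded oxygen outside the ring and is single-bonded to O4 and C1. O4 therefore links C5 to C3.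

Two bonds break: C1-C3, between the methylene group and the alkene end of the ring, and C5-O4, between the carbonyl carbon and the ring oxygen. These two bonds share no atom. No bond forms between atoms that were apart in the lactone. The two remaining ring bonds stay in place and change in order: C1-C5 rises to a double bond, and O4-C3 rises to a double bond.

The ring thus splits into two pairs of atoms. One product takes C3 and O4, along with the alkene carbon and its methyl group and pyridine ring. In it C3 stands between that carbon and O4, double-bonded to both, and this is the substituted ketene. The other product takes C1 and C5, along with the carbonyl oxygen. In it C5 stands between C1 and that oxygen, double-bonded to both, and this is the parent ketene, with two hydrogens on C1. The pyridine nitrogen is part of no bond that changes.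

Counted from the minimum at the reactant end of the path, the energies are electronic, at B3LYP-D3(BJ)/def2-SVP in the gas phase; how far a bond has come is measured by the share made of its change in Wiberg bond order from end to end of the path. The barrier comes to 46.2 kcal/mol, the reaction energy to +21.9 kcal/mol. At the saddle point C1-C3 measures 1.64 Å (bond order 0.75) and C5-O4 measures 2.48 Å (bond order 0.12). The 53 steps of its class, computed alike, have a median of 57% for how far the two breaking bonds have come at the saddle point, and eight of ten lie between 54% and 62%; here it is 57% on the mean: this step lies inside that span. Of these steps the half with a reaction energy of +24.5 kcal/mol or under has its saddle points at a median of 60%, the other half at 56%: in this class the bonds have come further at the saddle points of the less uphill steps; this step is of the less uphill half. Three classes, computed alike and ordered by their median reaction energies, each with that median and, behind it, the median of how far the bonds have come at its saddle points: 69 steps of the kind a 1,3-dipolar cycloaddition of a nitrile ylide to an alkyne: -89.7 kcal/mol, 17%; 701 steps of the kind a 1,3-dipolar cycloaddition of a nitrile sulfide to an alkene: -34.9 kcal/mol, 27%; this step's own class, 53 steps: +24.5 kcal/mol, 57%. Of every 100 steps of this step's class 0 have the bond in C1-C3's place further along at the saddle point, 98 the one in C5-O4's place, and in 2 the two are level or no call can be made; in this step C5-O4 is the further along. Within 5 points of the median of this step's class: there lie eight of ten or more of its steps, and so much a next step of the class has to allow for. At the more reliable ωB97M-V/def2-TZVP the median reaction energy for the 1,3-dipolar cycloaddition of a nitrile sulfide to an alkene would be about -45 kcal/mol in place of -34.9 kcal/mol.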